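In `COc1ccc([C:8]2=[CH:7][C:4](=O)[C@H:3]2C#N)cc1` the reacting atoms carry different groups: C3 bears the cyano group and a hydrogen, C4 the carbonyl oxygen, C7 a hydrogen, and C8 a para-methoxyphenyl group. The step as drawn is `COc1ccc([C:8]2=[CH:7][C:4](=O)[C@H:3]2C#N)cc1>>COc1ccc(/[C:8]([CH:7]=[C:4]=O)=[CH:3]/C#N)cc1`. The step drawn here, read from left to right, is an electrocyclic ring opening of a cyclobutenone to a vinylketene. The reactant `COc1ccc([C:8]2=[CH:7][C:4](=O)[C@H:3]2C#N)cc1` is a ketone built on a four-membered carbon ring that holds one carbon-carbon double bond. The product `COc1ccc(/[C:8]([CH:7]=[C:4]=O)=[CH:3]/C#N)cc1` has lost that ring and is an open chain, a ketene joined through a single bond to a cyano-bearing alkene, with the aryl group at the junction. Within the ring of the reactant, C4-C3 breaks, and it is the one bond that the drawing marks as gone. No pair of atoms is bonded in the product that was unbonded in the reactant; every other drawn change is one of bond order between atoms already joined. C8-C3 rises to a double bond. C4-C7 rises to a double bond as well, which gives C4 double bonds to both C7 and the oxygen. C7-C8 drops to a single bond. C3 is a stereocentre in the reactant and an alkene carbon in the product. The new C8-C3 double bond is drawn with the cyano group trans to the aryl group, which places it cis to the C7 arm.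

A reaction energy here is the product side's energy less the reactant side's, taken between the minima at the two ends of the path; a single level serves throughout, B3LYP-D3(BJ)/def2-SVP in the gas phase, for geometries and harmonic frequencies too; throughout this class one molecule becomes another; free energies are for ideal gases at 298.15 K, each species at 1 atm. This step's reaction energy: -3.7 kcal/mol in electronic energy, -5.2 kcal/mol in free energy; the correction is -1.5 kcal/mol. By itself the entropy term is -1.0 kcal/mol: no molecule is gained or lost, so little free motion is traded for vibration or back; beside the entropy term stands -0.5 kcal/mol of zero-point energy and thermal enthalpy. Taking every class together, over 550 computed steps in which one molecule becomes another, none larger than 23 non-hydrogen atoms, +0.7 kcal/mol is the median correction, and from -1.8 kcal/mol to +3.6 kcal/mol lie four in five; a step of an unknown class can go by this: add 0.7 kcal/mol to its electronic reaction energy, give or take 2.9 kcal/mol. In this class by itself 127 steps are counted: a median correction of -1.6 kcal/mol, with four in five from -2.4 kcal/mol to -0.8 kcal/mol; this step's own correction lies inside that range. Knowing the class sharpens the estimate: take 1.6 kcal/mol off the electronic reaction energy of a further step to reach the one in free energy, margin 0.8 kcal/mol, as far as that range reaches from the median; neither margin says how accurate a reaction energy is at this level: each measures the spread of the correction. Here the rule by the count of molecules yields -3.0 kcal/mol and the calculation -5.2 kcal/mol: a gap of 2.2 kcal/mol, inside that rule's margin of 2.9 kcal/mol. The class's rule yields -3.7 kcal/mol less 1.6 kcal/mol, that is -5.3 kcal/mol, and leaves 0.1 kcal/mol to the computed -5.2 kcal/mol: inside the class's margin of 0.8 kcal/mol; on this step the class's rule is the closer of the two.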